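`Cl[C:1]#[N+:6][N-:9]c1ccccc1.COC(OC)[C:8]#[CH:4]>>COC(OC)[c:8]1[c:1](Cl)[n:6][n:9](-c2ccccc2)[cH:4]1`

`Cl[C:1]#[N+:6][N-:9]c1ccccc1.c1cc([C:8]#[CH:4])ccn1>>Cl[c:1]1[n:6][n:9](-c2ccccc2)[cH:4][c:8]1-c1ccncc1`

The two reactions shown share their class: either one, taken from left to right as drawn, is a 1,3-dipolar cycloaddition of a nitrile imine to an alkyne.

One group is all that separates the two drawings: the dimethoxymethyl member has a dimethoxymethyl group where the 4-pyridyl member has a 4-pyridyl group. The left-hand side of each reaction holds two molecules. One of them is common to both members: a chlorine on C1, a triple bond from C1 to N6, then N9, which carries a phenyl ring. N6 is drawn with a positive formal charge and N9 with a negative one. The other molecule is a terminal alkyne, with C8 and C4 joined by a triple bond and a hydrogen on C4. The right-hand side holds one molecule with a ring of five atoms, running C1, N6, N9, C4, C8, and it carries no formal charges. Two new bonds close that ring, the same two in both members: C1-C8 forms and N9-C4 forms. No atoms joined on the left-hand side come apart, yet the triple bonds between C1 and N6 and between C8 and C4 are gone: those pairs are ring bonds on the right-hand side. The changed group sits on C8 on each side, directly on an atom whose bonds change. On the right-hand side C8 is a ring atom between C1, which holds the chlorine, and C4. In the dimethoxymethyl member C8 holds a carbon bearing two methoxy groups; in the 4-pyridyl member it holds the ring carbon across from the pyridine nitrogen.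

Two reaction energies within 1.0 kcal/mol of each other are too close to call; otherwise the more negative one is named as the lower; structures are not part of the comparison: reactants and products are the gas-phase ones in both media; the four reaction energies are electronic energies, computed at B3LYP-D3(BJ)/def2-SVP; one definition serves both members: right-hand side less left-hand side, taken between the separate, relaxed molecules of the two sides.

In the gas phase the dimethoxymethyl member shows a reaction energy of -116.1 kcal/mol, the 4-pyridyl member one of -113.5 kcal/mol: the dimethoxymethyl member is lower in reaction energy by 2.6 kcal/mol.

The reaction energies in a conductor-like polarizable continuum model of acetonitrile are -114.8 kcal/mol (the dimethoxymethyl member) and -113.3 kcal/mol (the 4-pyridyl member): a difference of 1.5 kcal/mol, and the dimethoxymethyl member lies lower.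

On paper, the 4-pyridyl member's reaction forwards and the dimethoxymethyl member's backwards add up to an exchange, whose energy is the 4-pyridyl member's reaction energy less the dimethoxymethyl member's.

The step from the gas phase to the conductor-like model of acetonitrile changes the reaction energy of the dimethoxymethyl member by +1.3 kcal/mol and that of the 4-pyridyl member by +0.2 kcal/mol; with its sign, the difference is +2.6 kcal/mol before and +1.5 kcal/mol after the change, 1.1 kcal/mol apart.

For 114 pairs from 136 reactions of the class, a pair's difference changes by a median of 0.6 kcal/mol, against 1.3 kcal/mol for a reaction energy alone, both as sizes; in eight pairs out of ten the change is 1.2 kcal/mol or less; a lower member can be named in the gas phase in 87 pairs: in the conductor-like model of acetonitrile the same member is lower in 80, the other in none, and the call is too close in 7; this pair was itself counted.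

Given a further pair from this class, the difference in the conductor-like model of acetonitrile can be put equal to the one in the gas phase, a rule that is off by 1.2 kcal/mol or less eight times out of ten; in 80 of the 87 ranked pairs the lower member stays the same; the 0.6 kcal/mol of a difference compares with 1.3 kcal/mol for a reaction energy on its own: at least double; whether the continuum model is right in itself, these counts do not say.

In this pair the difference changes by 1.1 kcal/mol, within the rule's 1.2 kcal/mol; the ranking is the same both times: the dimethoxymethyl member lies lower in the gas phase and in the conductor-like model of acetonitrile.

How often such an estimate holds was counted on some computed cases of the class; for further cases it may hold less often.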